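What can be read off the drawing alone? In `[H]/N=[C:3](\[C:8](C)=[N:4]\N)[CH2:2]N` the methylene carbon C2 carries an amino group and is bonded to C3, the carbon of an imine whose nitrogen bears one hydrogen. C3 is bonded in turn to C8, which carries a methyl group and is doubly bonded to N4, and N4 carries an amino group of its own. The product is `C[C:8]([N:4](N)[CH2:2]N)=[C:3]=N`. There C2, with its amino group, sits on N4, and C3 stands between two double bonds. Two changes are therefore fixed by the drawings: C2-N4 forms, and C2-C3 breaks. Beside them, C8-C3 rises to a double bond and C8-N4 drops to a single bond. The reacting atoms C2, C3, C8 and N4 make a ring of four atoms at the transition state.

What would one say with nothing but these structures in hand? The forecaster reasoned, mistakenly, that a saturated carbon has only one lobe with which to bridge the two ends of the three-atom array; such a carbon can also use the back lobe of its orbital, with inversion. From its one-lobe premise the forecaster reasoned that overlap in the four-centre arrangement should be poor, and that the barrier should be high. The forecaster thought that the amino group on the migrating carbon might help by supporting some positive character there. The forecaster judged the product to lie above the reactant in energy, and it reasoned that the transition state should therefore be late. The forecaster argued that the migrating carbon could not keep both partners at once, so that the departure from C3 should run ahead of the attachment to N4. It expected no intermediate, with the whole change passing in one stage.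

Before any of this can be tested, two conventions have to be known. On the energies, the level is B3LYP-D3(BJ)/def2-SVP in the gas phase and the energies are given in electronic energy, unless something else is named; a barrier is counted from the minimum at the reactant end of the path. On the bonds, by bond order is meant the Wiberg bond order in the IAO basis.

Now the path, from the reactant end. The thing to look at on the climb is how C2 stands between its old partner and its new one: at 24% of the stretch of the path in which the bonds change the electronic energy at B3LYP-D3(BJ)/def2-SVP in the gas phase is 72.7 kcal/mol above the minimum at the reactant end of the path, with C2-N4 at 2.41 Å (bond order 0.09), C2-C3 at 2.20 Å (0.56). Where on this stretch is the top? In the calculation, the transition state comes at 42% of the stretch of the path in which the bonds change. What stands there is a barrier in electronic energy above the minimum at the reactant end of the path at B3LYP-D3(BJ)/def2-SVP in the gas phase that comes to 85.4 kcal/mol. A second level on the same geometries yields a barrier in electronic energy above the minimum at the reactant end of the path at ωB97M-V/def2-TZVP//B3LYP-D3(BJ)/def2-SVP in the gas phase that comes to 95.1 kcal/mol. As to the height, the blind forecast of 55.0 kcal/mol for the barrier in electronic energy above the minimum at the reactant end of the path at B3LYP-D3(BJ)/def2-SVP in the gas phase was 30.4 kcal/mol too low. The blind forecast that the transition state would be late does not hold: judged by how far the bond changes have come, the transition state is central.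

Which of the two bonds at C2 moves on which part of the stretch? Two markers answer this: C2-C3 reaches half of its change at 28% of the stretch of the path in which the bonds change, and C2-N4 reaches half of its change at 57% of that stretch. Concerning the sequence, the blind forecast that C2-C3 would change before C2-N4 along the path holds: along the path C2-N4 lags behind C2-C3. Is there any pause between the two events? The forecast that the path would run in one stage holds: along the path the bonds change in one stage.

What remains to be asked is where C2 stands at the product end of the stretch, and what the energy is there: at 99% of the stretch of the path in which the bonds change the electronic energy at B3LYP-D3(BJ)/def2-SVP in the gas phase is 47.4 kcal/mol above the minimum at the reactant end of the path, with C2-N4 at 1.64 Å (bond order 0.86), C2-C3 at 2.83 Å (0.00).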